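Which bonds have to be made and broken in this step, `C=CC[N+:6](=[CH2:9])[O-:7].C1[CH:8]=[CH:2]1>>C=CC[N:6]1[CH2:9][C@@H:8]2C[C@@H:2]2[O:7]1`?

As drawn, from left to right, this step is a 1,3-dipolar cycloaddition of a nitrone to an alkene.

C9-C8 and O7-C2 are the two bonds to make, and each is new on the product side. What goes is one bond of each double link: C9-N6 drops to a single bond, and C8-C2 drops to a single bond. Now take the molecules one at a time. The left-hand molecule is a nitrone: N6 carries the positive charge, O7 carries the negative charge, C9 is a methylene end with two hydrogens, and N6 also bears an allyl group. Its partner is cyclopropene, a three-membered ring in which C8 and C2 hold one hydrogen each and are joined through a methylene carbon. The product is a bicycle: a five-membered ring of N6, C9, C8, C2 and O7 shares the C8-C2 edge with a three-membered carbon ring. C8 and C2 are stereocentres as drawn, and the formal charges on N6 and O7 are gone.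

Electronic energies in the gas phase are used throughout; a reaction energy is the difference between the separate, relaxed molecules of the two sides; one set of geometries, optimised at B3LYP-D3(BJ)/def2-SVP, serves both levels. From M06-2X/def2-TZVP to ωB97M-V/def2-TZVP this step's reaction energy goes from -57.9 kcal/mol to -59.8 kcal/mol; the shift is -1.9 kcal/mol. Over 482 counted steps of this class, the shift has a median of -1.6 kcal/mol, eight of ten from -2.5 kcal/mol to -0.8 kcal/mol; this step is among those counted and lies inside that span. For a further step in this class, its reaction energy at M06-2X/def2-TZVP less 1.6 kcal/mol stands for the one at ωB97M-V/def2-TZVP, usually to within 0.9 kcal/mol, that span's farthest reach from its median; such a margin covers the move from one level to the other and says nothing of the error left at the second. This step by the rule: -57.9 kcal/mol less 1.6 kcal/mol comes to -59.5 kcal/mol, where ωB97M-V/def2-TZVP gives -59.8 kcal/mol, a gap of 0.3 kcal/mol, inside the margin.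

How often such an estimate holds was counted on some computed cases of the class; for further cases it may hold less often.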